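Read the groups on and next to the reacting atoms straight from the drawing: `CC(=O)/[CH:3]=[N+:6](/C)[O-:9].c1coc([C:5]#[N:2])n1>>CC(=O)[C@@H:3]1[N:6](C)[O:9][C:5](c2ncco2)=[N:2]1`. As drawn, from left to right, this step is a 1,3-dipolar cycloaddition of a nitrone to a nitrile.

What sits on C3 in the first molecule? One hydrogen and an acetyl group, which places a carbonyl carbon directly beside the reacting carbon. C3 is doubly bonded to N6, and N6 carries a methyl group as well as O9. The formal positive charge stands on N6, the formal negative charge on O9.

And the second molecule? It is an oxazole with a cyano group on the ring carbon between the ring oxygen and the ring nitrogen. C5 is the carbon of that cyano group and N2 is its nitrogen. C5 bears the oxazole ring, and N2 is a terminal atom with no substituent.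

Which bonds change? Two bonds form, and both join the two molecules. C3-N2 forms between the carbon of the first molecule and the cyano nitrogen. O9-C5 forms between the oxygen of the first molecule and the cyano carbon. C3-N6 drops to a single bond, and the triple bond N2-C5 becomes a double bond. At the saddle point the reacting atoms form a ring of five atoms, and the acetyl carbonyl group is s-trans to the reacting C3-N6 double bond.

What is new in the product? A ring closed through C3, N6, O9, C5 and N2. C3 now bears its hydrogen, its acetyl group, N2 and N6, and it is a stereocentre as drawn. N6 and O9 carry no formal charge, and C5 bears the oxazole ring, O9 and a double bond to N2.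

On geometries from B3LYP-D3(BJ)/def2-SVP throughout: electronic energies in the gas phase, with barriers from the separated molecules. This step's barrier is 12.1 kcal/mol at B3LYP-D3(BJ)/def2-SVP and 16.2 kcal/mol at B3LYP-D3(BJ)/def2-TZVP: it moves by +4.1 kcal/mol. Over 36 steps of the class, computed alike, that change has a median of +4.7 kcal/mol; its middle eight tenths run from +4.1 kcal/mol to +5.8 kcal/mol: this step lies at the lower edge of that span. Add the class's median to a barrier at B3LYP-D3(BJ)/def2-SVP: in eight of ten or more of these steps the sum lay within 1.1 kcal/mol of the barrier at B3LYP-D3(BJ)/def2-TZVP; on a next step of the class allow for as much. This step's own sum, 16.8 kcal/mol, misses its barrier at B3LYP-D3(BJ)/def2-TZVP by 0.6 kcal/mol: within the allowance; with nothing added the two barriers lie 4.1 kcal/mol apart; this step is itself among the 36 steps counted.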